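Start with what sits on the reacting atoms, and keep the step in front of you: `C[Si](C)(C)c1cc[c:3](-[c:4]2[n:8][o:1][c:6](=O)[o:7]2)cc1>>C[Si](C)(C)c1cc[c:3]([N:8]=[C:4]=[O:7])cc1.O=[C:6]=[O:1]`. The step drawn here, read from left to right, is a loss of carbon dioxide from a dioxazolone to an isocyanate (the Lossen type).

What do you see on the left, in `C[Si](C)(C)c1cc[c:3](-[c:4]2[n:8][o:1][c:6](=O)[o:7]2)cc1`? You see two rings joined by one bond, C3-C4. One is a benzene ring, and C3 is a member of it. The other ring has five atoms: C4, N8, O1, C6 and O7. What does C4 carry? It carries the aryl group through C3, and inside its ring it is bonded to N8 and O7. N8 has two neighbours, C4 and O1, and no substituent of its own. C6 stands between the two ring oxygens, O1 and O7, and it carries a carbonyl oxygen outside the ring, an atom without a label. And what sits next to C3? The two neighbouring ring carbons each hold a hydrogen. The trimethylsilyl group stands para to C3, on the far carbon of the benzene ring.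

Now compare the labelled atoms on the two sides. Where does C3 end up? In `C[Si](C)(C)c1cc[c:3]([N:8]=[C:4]=[O:7])cc1` it is bonded to N8: C3-N8 forms and C3-C4 breaks. What happens to the five-membered ring? It opens at two places: N8-O1 breaks, and C6-O7 breaks. Count them: one bond forms, three break. Two further bonds stay in place and change their order. In the isocyanate chain, C4-O7 rises to a double bond. In `O=[C:6]=[O:1]`, O1-C6 rises to a double bond, with C6 still holding the unlabelled oxygen. The atoms N8, C4 and O7 leave the ring as one chain on C3, and C6 departs with its two oxygens. The trimethylsilyl group stays on its carbon on both sides of the arrow, para to C3, which now holds nitrogen N8 in place of carbon C4.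

How far have these four bonds come at the saddle point, and where does that stand among steps of the same class?

How far a bond has come means the share that it has made of its change in Wiberg bond order between the path's two ends; energies are electronic, at B3LYP-D3(BJ)/def2-SVP, in the gas phase, counted from the minimum at the reactant end of the path. 42.1 kcal/mol up to the saddle point, -45.6 kcal/mol from end to end of the path. The saddle point in numbers: C3-N8 2.14 Å (bond order 0.18), C3-C4 1.53 Å (bond order 0.85), N8-O1 1.95 Å (bond order 0.34) and C6-O7 2.08 Å (bond order 0.23). There the four forming and breaking bonds have come 45% of their way on the mean; in its class, 206 steps computed alike, the median is 45% and eight of ten lie between 44% and 46%: this step lies at that median. Cut in two at their median reaction energy, -46.1 kcal/mol, these steps stand so: the more downhill half has its saddle points at a median of 45%, the other half at 45%: within a point of each other: in this class the two halves do not part; this step is of the less downhill half. Beside two other classes computed alike, from the most downhill on, each with its median reaction energy and the median of how far the bonds have come at its saddle points: this step's own class, 206 steps: -46.1 kcal/mol, 45%; 55 steps of the kind a 4 pi electrocyclic ring closure of a pentadienyl cation: -19.9 kcal/mol, 29%; 128 steps of the kind a loss of carbon monoxide from a pyrrole-2,3-dione to an imidoylketene: +37.8 kcal/mol, 74%. A next step of this step's class has one point to allow for around the class's median: eight of ten or more of its steps keep within that. At the more reliable ωB97M-V/def2-TZVP the median reaction energy for the loss of carbon monoxide from a pyrrole-2,3-dione to an imidoylketene would be about +29 kcal/mol in place of +37.8 kcal/mol.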